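The forecaster thought of the three-membered carbon ring the moment it saw the structures. The step runs `[H]/N=[C:5](/C)[CH:1]1/[C:4](=N/[H])[CH2:2]1>>[H]/N=[C:5](/C)[CH2:2][CH:1]=[C:4]=N`. Reading the left side: C1, C2 and C4 make up the ring. C2 is the ring methylene and C1 is the ring carbon with one hydrogen. C1 carries the imine carbon C5, which also bears a methyl group, and C4 carries an exocyclic imine. On the right the ring is gone and the atoms stand in an open chain: C5 sits on C2, C2 sits on C1, C1 sits on C4, and C4 ends in nitrogen. C5 keeps its methyl group and its imine nitrogen on both sides. Bond by bond: C2-C5 forms, C1-C5 breaks, C2-C4 breaks, and C1-C4 rises to a double bond. So one bond forms and two break.

The forecaster pictured a shift of C5 from C1 to its ring neighbour C2 coupled to the opening of the ring. It reasoned that three bonds changing in one step would normally make for a costly climb. The forecaster argued that two things should ease that climb. The ring was thought to give energy back with the stretching of C2-C4. C5 was thought to be a good migrating group because it could bridge C1 and C2 in a three-centre arrangement. Its nitrogen lone pair and its carbon-nitrogen double bond should stabilise the passing electron deficiency there. Against that, two carbon-carbon bonds would be breaking for only one forming. The forecaster judged that the cumulated carbon-nitrogen system would be unfinished at the saddle point. The forecaster concluded that the barrier should stay above that of a simple ring opening.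

For the geometry, the forecaster expected C5 to stand roughly symmetric between C1 and C2, with C1-C5 stretched accordingly. The ring bond C2-C4 was expected to stretch somewhat further because its cleavage was thought to begin early. The forecaster reasoned that making and breaking should be equally far along at the saddle point, and that this would make the transition state central.

Now the calculation. One convention for all the energies: unless something else is named, an energy here is an electronic energy at ωB97M-V/def2-TZVP on geometries from B3LYP-D3(BJ)/def2-SVP in the gas phase, and a barrier is counted from the minimum at the reactant end of the path. The calculation gives a barrier of 78.8 kcal/mol in electronic energy above the minimum at the reactant end of the path at ωB97M-V/def2-TZVP//B3LYP-D3(BJ)/def2-SVP in the gas phase. The blind forecast of 42.0 kcal/mol for the barrier in electronic energy above the minimum at the reactant end of the path at ωB97M-V/def2-TZVP//B3LYP-D3(BJ)/def2-SVP in the gas phase lies 36.8 kcal/mol under the calculated value. The step as a whole has a -9.6 kcal/mol reaction energy in electronic energy between the minima at the two ends of the path at ωB97M-V/def2-TZVP//B3LYP-D3(BJ)/def2-SVP in the gas phase.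

On to the geometry. At the saddle point the reacting atoms form a ring of four atoms. Take the bond C5 leaves: the optimised structures have C1-C5 measuring 1.51 Å at the reactant end of the path, then C1-C5 measuring 1.86 Å at the transition state. The forecast of 2.05 Å for C1-C5 is 0.19 Å longer than the calculated value. The ring bond comes next, with C2-C4 measuring 1.47 Å at the reactant end of the path, then C2-C4 measuring 1.54 Å at the transition state. The forecast of 2.10 Å for C2-C4 is 0.56 Å longer than the calculated value. Side by side, C1-C5 at the transition state, 1.86 Å, is longer than C2-C4, 1.54 Å. The guess that an early cleavage would stretch C2-C4 further than C1-C5 does not hold. For the forming bond the path offers C2-C5 measuring 1.69 Å at the transition state and C2-C5 measuring 1.53 Å at the product end of the path.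

Charges and bond orders come next, and charges are IAO charges and bond orders are Wiberg bond orders in the IAO basis, at B3LYP-D3(BJ)/def2-SVP. For C5 the two ends of the comparison are a charge of 0.19 e on C5 at the reactant end of the path and a charge of 0.20 e on C5 at the transition state. The ring methylene has a charge of -0.32 e on C2 at the reactant end of the path and a charge of -0.25 e on C2 at the transition state. The saddle point has C2-C5 with a bond order of 0.70, C1-C5 with a bond order of 0.50 and C2-C4 with a bond order of 0.85. Also there stands C1-C4 with a bond order of 1.19.

How far has each bond come? C2-C5 has covered 71% of the way to its product bond order. C1-C5 has covered 50% of the way to its product bond order. C2-C4 has covered 14% of the way to its product bond order. So making is ahead of breaking, whereas the forecaster had expected the two to be equally far along. On average the three forming and breaking bonds stand at 45% of their change in bond order. Along the path the bonds change in one stage, and along the path C2-C5 changes before C2-C4. Likewise, along the path C1-C5 changes before C2-C4. As for the look of the saddle point, the blind forecast that the transition state would be central holds: the transition state is central.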